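`C=C[N:5]=[N+:4]=[N-:7].C[C:8]#[C:9]c1ccccn1>>C=C[n:5]1[n:4][n:7][c:9](-c2ccccn2)[c:8]1C`

`CC[N:5]=[N+:4]=[N-:7].C[C:8]#[C:9]c1ccccn1>>CC[n:5]1[n:4][n:7][c:9](-c2ccccn2)[c:8]1C`

The pair shown is made of two reactions of a single class: from left to right as drawn, a 1,3-dipolar cycloaddition of an azide to an alkyne each time.

One change between the two drawings: the group on N5 is vinyl in the vinyl member and ethyl in the ethyl member. Vinyl has a carbon-carbon double bond where ethyl has a carbon-carbon single bond. Left-hand side, in each member: an organic azide, the chain N5, N4, N7, with N4 drawn positive and N7 negative, plus the same alkyne, with C8 triple-bonded to C9, a methyl group on C8 and a pyridine ring on C9. Right-hand side, in each member: one molecule, a triazole, with a ring of five atoms, N5, N4, N7, C9 and C8, and no formal charges. New on the right are N5-C8 and N7-C9, the two bonds that close the ring. Gone from the drawing are the triple bond between C8 and C9 and the two double bonds of the azide chain; these atom pairs are now joined by ring bonds. The changed group sits directly on N5 on both sides, an atom whose bonds change. On the left N5 is an end atom of the azide chain; on the right it is a ring atom bonded to N4 and C8.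

Two reaction energies within 1.0 kcal/mol of each other are too close to call; otherwise the more negative one is named as the lower; reactants and products keep the structures optimised at B3LYP-D3(BJ)/def2-SVP, at whichever level their energy is computed; for both members the reaction energy is taken between the separate, relaxed molecules of the two sides, right-hand side less left-hand side; the reaction energies compared are electronic ones, for the gas phase.

Taken at B3LYP-D3(BJ)/def2-SVP, the reaction energy is -76.0 kcal/mol in the vinyl member's case and -79.7 kcal/mol in the ethyl member's; the ethyl member's reaction energy is the lower of the two, by 3.7 kcal/mol.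

At B3LYP-D3(BJ)/def2-TZVP the vinyl member shows a reaction energy of -67.0 kcal/mol, the ethyl member one of -70.2 kcal/mol: a difference of 3.2 kcal/mol, and the ethyl member lies lower.

The ethyl member's reaction energy less the vinyl member's equals the energy of an exchange on paper, in which the ethyl member's reaction runs forwards and the vinyl member's backwards.

The shifts from B3LYP-D3(BJ)/def2-SVP to B3LYP-D3(BJ)/def2-TZVP are +9.0 kcal/mol (the vinyl member) and +9.5 kcal/mol (the ethyl member); that takes the difference from -3.7 kcal/mol to -3.2 kcal/mol: a change of 0.5 kcal/mol.

Within the class (420 counted pairs from 327 reactions), one reaction energy shifts by 8.3 kcal/mol and a pair's difference by 0.5 kcal/mol (median sizes); in eight pairs out of ten the difference changes by 0.9 kcal/mol at most; a lower member is named at B3LYP-D3(BJ)/def2-SVP in 264 pairs; at B3LYP-D3(BJ)/def2-TZVP that member stays lower in 236, gives way in none, and the call is too close in 28; this pair is part of that count.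

For one more pair from the class, estimate the difference at B3LYP-D3(BJ)/def2-TZVP by the one at B3LYP-D3(BJ)/def2-SVP; eight times out of ten the two lie within 0.9 kcal/mol; the ranking is kept in 236 of 264 ranked pairs; one reaction energy alone shifts by 8.3 kcal/mol in the median, at least double the 0.5 kcal/mol of a difference; the counts compare one setting with the other and give no verdict on either level.

Held against that rule, this pair's difference changes by 0.5 kcal/mol, within the rule's 0.9 kcal/mol; and the ethyl member keeps the lower reaction energy from B3LYP-D3(BJ)/def2-SVP to B3LYP-D3(BJ)/def2-TZVP.

How often such an estimate holds was counted on some computed cases of the class; for further cases it may hold less often.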